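`CC(C)(C)/[CH:4]=[CH:8]/[O:5][CH2:9]/[CH:1]=[CH:3]/C`

Six atoms carry every change in this step: C4, C8, O5, C9, C1 and C3, which stand in that sequence as an open chain in the reactant `CC(C)(C)/[CH:4]=[CH:8]/[O:5][CH2:9]/[CH:1]=[CH:3]/C`. C4 bears the tert-butyl group and is doubly bonded to C8. C8 is joined to O5, and O5 to the methylene carbon C9. C9 is joined to C1, and C1 is doubly bonded to C3, which bears a methyl group. In the product `CC(C)(C)[C@@H:4]([C@@H:3](C)[CH:1]=[CH2:9])[CH:8]=[O:5]` the two ends of the chain are joined. C4-C3 forms. O5-C9 breaks. C8-O5 rises to a double bond, which makes C8 the carbon of an aldehyde group. C9-C1 rises to a double bond, which leaves C9 as a terminal methylene carbon. C4-C8 drops to a single bond, and C1-C3 drops to a single bond. Both C4 and C3 become stereocentres in the product. At the saddle point the reacting atoms form a ring of six atoms in a boat shape.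

How high is the barrier for this reorganisation, what is the energy of the aldehyde relative to the ether, and how far do both numbers depend on the level chosen? On conventions, what follows is electronic energy at B3LYP-D3(BJ)/def2-SVP in the gas phase wherever nothing else is named, with each barrier counted from the reactant at its lowest located minimum. The geometries of the saddle point and of the minima on both sides were optimised at this level, and every other level enters as a single point on them. The optimisation level itself yields a barrier in electronic energy above the reactant at its lowest located minimum at B3LYP-D3(BJ)/def2-SVP in the gas phase that comes to 33.2 kcal/mol. For the balance between ether and aldehyde the calculation finds a reaction energy in electronic energy between the separate, relaxed molecules of the two sides at B3LYP-D3(BJ)/def2-SVP in the gas phase that comes to -10.0 kcal/mol.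

The second functional comes with two basis sets. With the same basis set as the geometries, the result is a barrier in electronic energy above the reactant at its lowest located minimum at PBE0-D3(BJ)/def2-SVP//B3LYP-D3(BJ)/def2-SVP in the gas phase that comes to 37.5 kcal/mol; set against B3LYP-D3(BJ)/def2-SVP, PBE0-D3(BJ)/def2-SVP//B3LYP-D3(BJ)/def2-SVP raises the barrier, counted from the reactant at its lowest located minimum, by 4.3 kcal/mol, both in electronic energy in the gas phase. The reaction energy there appears as a reaction energy in electronic energy between the separate, relaxed molecules of the two sides at PBE0-D3(BJ)/def2-SVP//B3LYP-D3(BJ)/def2-SVP in the gas phase that comes to -10.5 kcal/mol. With the triple-zeta basis set the single points give a barrier in electronic energy above the reactant at its lowest located minimum at PBE0-D3(BJ)/def2-TZVP//B3LYP-D3(BJ)/def2-SVP in the gas phase that comes to 36.0 kcal/mol; set against B3LYP-D3(BJ)/def2-SVP, PBE0-D3(BJ)/def2-TZVP//B3LYP-D3(BJ)/def2-SVP raises the barrier, counted from the reactant at its lowest located minimum, by 2.9 kcal/mol, both in electronic energy in the gas phase. Next to it stands a reaction energy in electronic energy between the separate, relaxed molecules of the two sides at PBE0-D3(BJ)/def2-TZVP//B3LYP-D3(BJ)/def2-SVP in the gas phase that comes to -9.9 kcal/mol.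

A third functional is also paired with two basis sets. Set against B3LYP-D3(BJ)/def2-SVP, ωB97X-D/def2-SVP//B3LYP-D3(BJ)/def2-SVP raises the barrier, counted from the reactant at its lowest located minimum, by 7.7 kcal/mol, both in electronic energy in the gas phase. Set against B3LYP-D3(BJ)/def2-SVP, ωB97X-D/6-311+G(d,p)//B3LYP-D3(BJ)/def2-SVP raises the barrier, counted from the reactant at its lowest located minimum, by 4.4 kcal/mol, both in electronic energy in the gas phase.

The remaining level provides a barrier in electronic energy above the reactant at its lowest located minimum at M06-2X/6-311+G(d,p)//B3LYP-D3(BJ)/def2-SVP in the gas phase that comes to 40.7 kcal/mol. Set against B3LYP-D3(BJ)/def2-SVP, M06-2X/6-311+G(d,p)//B3LYP-D3(BJ)/def2-SVP raises the barrier, counted from the reactant at its lowest located minimum, by 7.5 kcal/mol, both in electronic energy in the gas phase.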